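In `CC(=O)[CH:2]=[N+:9]=[N-:7].CS[CH:4]=[CH2:3]>>CS[C@H:4]1[C@H:2](C(C)=O)[N:9]=[N:7][CH2:3]1` the bonds to be made are C2-C4 and N7-C3; C2-N9 and C4-C3 drop to single bonds, and N9-N7 is drawn as a double bond on both sides of the arrow.

The step drawn here, read from left to right, is a 1,3-dipolar cycloaddition of a diazo compound to an alkene.

What are the two molecules? The diazo compound `CC(=O)[CH:2]=[N+:9]=[N-:7]` holds a chain of three atoms: C2, N9 and N7. C2 carries one hydrogen and an acetyl group and is double-bonded to N9. N9 bears a formal positive charge, and N7, at the end of the chain, bears a formal negative charge. The alkene `[CH2:3]=[CH:4]SC` has the two carbons C4 and C3. C4 carries one hydrogen and a methylthio group, whose sulfur is bonded to a methyl group. C3 is a methylene end.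

Which end of the chain meets which carbon? The carbon end, C2, bonds to C4, the alkene carbon that bears sulfur. The nitrogen end, N7, bonds to C3, the methylene carbon.

Does anything leave? Every atom of both molecules stays in the product, and the step has no by-product.

What is new in the product? `CS[C@@H:4]1[CH2:3][N:7]=[N:9][C@H:2]1C(C)=O` holds a five-membered ring of C2, N9, N7, C3 and C4, with N9-N7 as the one double bond in the ring. The formal charges are gone. C2 now bears the acetyl group and C4 the methylthio group, on neighbouring ring atoms, and each of these two carbons is a stereocentre with its configuration drawn.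

Barriers from the separated molecules, in electronic energy, in the gas phase, on geometries optimised at B3LYP-D3(BJ)/def2-SVP.

The barrier of this step: 24.1 kcal/mol at B3LYP/def2-SVP; 15.7 kcal/mol at B3LYP-D3(BJ)/def2-SVP; the move, -8.4 kcal/mol.

Of its class 633 steps are computed alike: for them that move has a median of -8.4 kcal/mol, and eight of ten lie between -10.2 kcal/mol and -6.8 kcal/mol: this step lies inside that span.

Add the class's median to a barrier at B3LYP/def2-SVP: in eight of ten or more of these steps the sum lay within 1.8 kcal/mol of the barrier at B3LYP-D3(BJ)/def2-SVP; on a next step of the class allow for as much.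

For this step the sum is 15.7 kcal/mol and the barrier at B3LYP-D3(BJ)/def2-SVP 15.7 kcal/mol: 0.0 kcal/mol apart, within the allowance.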